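How far along its path does the saddle point of the step `C[C@@]1(C2CC2)C[C@:2]2(C)[N:3]=[N:4][C@H:5]1[N:8]=[N:9]2>>C[C@@]1(C2CC2)C[C:2](C)=[N:3][N:4]=[CH:5]1.[N:8]#[N:9]` lie, and where does that stand among the steps of its kind?

Two bonds have to break, C2-N9 and N8-C5, and the drawing has no bond forming between atoms that were apart. The step drawn here, read from left to right, is a retro-Diels-Alder loss of dinitrogen from the bicyclic adduct of an azine and an alkene.

Let us walk round the reactant as drawn. Its two bridgehead carbons are C2 and C5, and three bridges of two atoms each run between them. One bridge is N3 and N4, joined by a double bond, with N3 on C2 and N4 on C5. Another is N9 and N8, also joined by a double bond, with N9 on C2 and N8 on C5. The remaining bridge is made of carbon: a methylene group on C2, bonded in turn to a quaternary carbon that is bonded to C5.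

Now look at what the reacting atoms bear. C2 carries a methyl group, and its ring neighbours are N3, N9 and the methylene group. C5 carries a hydrogen, and its ring neighbours are N4, N8 and the quaternary carbon. That quaternary carbon stands next to C5 and bears a methyl group and a cyclopropyl group. The methylene group stands next to C2 and bears hydrogens alone. The four nitrogens carry no substituent.

Next, read the right-hand side. When C2-N9 and N8-C5 break, the bridge of N9 and N8 leaves as a molecule of its own, and N9-N8 rises to a triple bond. What stays behind is a six-membered ring with two adjacent nitrogens in it. In that ring, C2-N3 rises to a double bond, C5-N4 rises to a double bond, and N4-N3 drops to a single bond. C2 keeps its methyl group and C5 keeps its hydrogen. The methylene group and the quaternary carbon, with its methyl and cyclopropyl groups, stay where they were. The reactant drawing marks stereochemistry at C2, C5 and the quaternary carbon, and in the product that mark stands on the quaternary carbon alone. One molecule goes in and two come out, and every atom of the reactant is found in them.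

Counted from the minimum at the reactant end of the path, the energies are electronic, at B3LYP-D3(BJ)/def2-SVP in the gas phase; how far a bond has come is measured by the share made of its change in Wiberg bond order from end to end of the path. 9.0 kcal/mol is the barrier, -37.3 kcal/mol the reaction energy. The saddle point has C2-N9 at 1.83 Å (bond order 0.54) and N8-C5 at 1.80 Å (bond order 0.58). The 376 steps of its class, computed alike, have a median of 39% for how far the two breaking bonds have come at the saddle point, and eight of ten lie between 36% and 42%; here it is 42% on the mean: this step lies at the upper edge of that span, within a point of its end. Halved at the median of their reaction energies, -35.3 kcal/mol, these steps show a median of 38% at the saddle points of the more downhill half and of 39% in the other half: within a point of each other: in this class the two halves do not part; this step is of the more downhill half. Beside two other classes computed alike, from the most downhill on, each with its median reaction energy and the median of how far the bonds have come at its saddle points: this step's class, 376 steps: -35.3 kcal/mol, 39%; a six-electron ring closure of a dienylketene to a cyclohexa-2,4-dienone, 176 steps: -29.4 kcal/mol, 26%; a [2+2] cycloreversion of a beta-lactone to a ketene and a carbonyl compound, 167 steps: +25.3 kcal/mol, 62%. In this step's class the bonds have come within 3 points of the class's median in eight of ten or more of the steps: so much to allow for on a next step of the class.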